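Two molecules meet in this step, and the labels in the drawn reaction name the atoms that take part: `C1CC1[N+:1](=[CH2:5])[O-:4].c1coc(C[C:8]#[CH:6])n1>>c1coc(C[C:8]2=[CH:6][O:4][N:1](C3CC3)[CH2:5]2)n1`.

On the left stands the chain C5, N1, O4. N1 carries the formal positive charge and O4 the formal negative one. C5 is a methylene end, joined to N1 by a double bond, and it bears two hydrogens and no other group. O4 is bonded to N1 alone. The third substituent on N1 is a cyclopropyl group.

In the second molecule C8 and C6 share a triple bond. C6 is the terminal carbon and bears one hydrogen. C8 bears a methylene link, and that link leads on to a ring. The ring has five members, among them one oxygen and one nitrogen, and the link sits on the ring carbon between those two.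

Comparing the two sides of the drawn reaction, two bonds form, C5-C8 and O4-C6. C5-N1 drops to a single bond, and C8-C6 drops to a double bond. N1, O4, C6, C8 and C5 then stand in one ring, with the cyclopropyl group on N1 and the methylene link on C8. C6 keeps its hydrogen, and C5 keeps both of its own.

The step drawn here, read from left to right, is a 1,3-dipolar cycloaddition of a nitrone to an alkyne.

Now to the calculation. Unless something else is named, an energy here is an electronic energy at B3LYP-D3(BJ)/def2-SVP in the gas phase, and a barrier is counted from the complex of the two partners. By bond order is meant the Wiberg bond order in the IAO basis.

In the stretch of the path in which the bonds change, what separates C5 from C8 and O4 from C6 at its opening? 3% into the stretch of the path in which the bonds change, the electronic energy at B3LYP-D3(BJ)/def2-SVP in the gas phase stands at 6.8 kcal/mol above the complex of the two partners; C5-C8 is 2.63 Å long (bond order 0.06), O4-C6 is 2.45 Å long (0.07).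

Where on that stretch does the transition state lie? 41% of the stretch of the path in which the bonds change lies before the transition state.

How high does the transition state stand over the complex of the two partners? The calculation finds a 16.4 kcal/mol barrier above the complex of the two partners, in electronic energy at B3LYP-D3(BJ)/def2-SVP in the gas phase. Beside it stands a 20.0 kcal/mol barrier above the complex of the two partners, in electronic energy at ωB97M-V/def2-TZVP//B3LYP-D3(BJ)/def2-SVP in the gas phase.

How far have the bond changes come at the transition state? Judged by how far the bond changes have come at the transition state, 34% on average (under 40% early, over 60% late), the transition state is early; the per cent of the stretch says where it lies on the way, which is another measure. The path runs in one stage.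

What do C5-C8 and O4-C6 look like at the close of the stretch? 100% into the stretch of the path in which the bonds change, the electronic energy at B3LYP-D3(BJ)/def2-SVP in the gas phase stands at 30.3 kcal/mol below the complex of the two partners; C5-C8 is 1.54 Å long (bond order 0.96), O4-C6 is 1.46 Å long (0.99). At 100% of that stretch the path is not yet at its end: the energy there lies 9.2 kcal/mol above the minimum at the product end of the path. The calculation puts the step at a -39.5 kcal/mol reaction energy between the minima at the two ends of the path, in electronic energy at B3LYP-D3(BJ)/def2-SVP in the gas phase.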